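`O=[C:6]1[C@@H]2[CH2:1][C@@H:3]2[O:9][CH2:2]1`

Two bonds break and one forms in this step: C2-H2 breaks, C3-C1 breaks, and C1-H2 forms. The whole change is `O=[C:6]1[C@@H]2[CH2:1][C@@H:3]2[O:9][CH2:2]1>>[O-][C:6]1=[CH:2][O+:9]=[CH:3][C@H]1[CH3:1]`. In the reactant `O=[C:6]1[C@@H]2[CH2:1][C@@H:3]2[O:9][CH2:2]1` the methylene carbon C1 closes a three-membered ring that shares an edge with a five-membered ring containing the oxygen O9 and the carbonyl carbon C6. C2 is the methylene carbon that stands between O9 and C6, and H2 is one of its hydrogens. When C3-C1 is lost, the three-membered ring opens, and C1, taking up H2, ends as a methyl group on the remaining five-membered ring of `[O-][C:6]1=[CH:2][O+:9]=[CH:3][C@H]1[CH3:1]`. As drawn, O9-C3 rises to a double bond, C6-C2 rises to a double bond and the carbonyl bond at C6 drops to a single bond, with a formal positive charge on O9 and a formal negative charge on the oxygen attached to C6.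

The saddle point and the minima on both sides of it were optimised at B3LYP-D3(BJ)/def2-SVP in the gas phase; the other two levels considered are single points on those structures. Two questions are open. How high is the barrier of a hydrogen shift that also opens a ring? By how much does the number differ when the level is changed? A convention comes before any energy: unless something else is named, an energy here is an electronic energy at B3LYP-D3(BJ)/def2-SVP in the gas phase, and a barrier is counted from the minimum at the reactant end of the path.

The shifts are taken up at the start, one level after the other. For the hydrogen transfer from C2 to C1, set against B3LYP-D3(BJ)/def2-SVP, M06-2X/def2-TZVP//B3LYP-D3(BJ)/def2-SVP raises the barrier, counted from the minimum at the reactant end of the path, by 6.5 kcal/mol, both in electronic energy in the gas phase. With the remaining level, set against B3LYP-D3(BJ)/def2-SVP, ωB97M-V/def2-TZVP//B3LYP-D3(BJ)/def2-SVP raises the barrier, counted from the minimum at the reactant end of the path, by 3.9 kcal/mol, both in electronic energy in the gas phase.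

The barriers themselves are given in the same order of levels: keeping the structures of the saddle point and of the minima on both sides as B3LYP-D3(BJ)/def2-SVP gave them, the barrier in electronic energy above the minimum at the reactant end of the path in the gas phase is 68.8 kcal/mol at B3LYP-D3(BJ)/def2-SVP, 75.3 kcal/mol at M06-2X/def2-TZVP and 72.7 kcal/mol at ωB97M-V/def2-TZVP.

The reaction energies form a separate matter, again beginning with the level of the geometry. The calculation gives a reaction energy in electronic energy between the minima at the two ends of the path at B3LYP-D3(BJ)/def2-SVP in the gas phase that comes to 20.4 kcal/mol. The single points on the same two minima yield a reaction energy in electronic energy between the minima at the two ends of the path at M06-2X/def2-TZVP//B3LYP-D3(BJ)/def2-SVP in the gas phase that comes to 30.5 kcal/mol. The third level in the series has a reaction energy in electronic energy between the minima at the two ends of the path at ωB97M-V/def2-TZVP//B3LYP-D3(BJ)/def2-SVP in the gas phase that comes to 29.5 kcal/mol.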